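The bonds to account for in `[CH3:4][OH:8].CCOC[CH:1]=[O:5]>>[CH2:4]=[O:8].CCOC[CH2:1][OH:5]` are H4-C1 and H8-O5, which form, and H4-C4 and O8-H8, which break. As drawn, from left to right, this step is an uncatalysed transfer of two hydrogens from an alcohol to a carbonyl group. Read from the left, the alcohol is methanol, `CO`, and the carbonyl compound is the aldehyde ethoxyacetaldehyde, `CCOCC=O`. On the right stand formaldehyde, `C=O`, and the alcohol ethoxyethanol, `CCOCCO`.

Take methanol to begin with. C4 carries three hydrogens and O8, and O8 carries H8. H4 is one of the three hydrogens on C4. This carbon bears hydrogens and O8 and nothing else, so methanol brings no carbon group to the reacting atoms.

Now the aldehyde. C1 is the carbonyl carbon, doubly bonded to O5, and it carries one hydrogen of its own and a methylene group. That methylene group carries the ether oxygen, and the ether oxygen carries an ethyl group. So the ethoxy group sits on the carbon next to C1, and O5 has C1 as its one neighbour.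

Two further bonds change in order. C4-O8 rises to a double bond, and C1-O5 drops to a single bond. These changes are all drawn in the same step.

On the product side, C4 has two hydrogens and a double bond to O8, and O8 has no hydrogen. C1 has two hydrogens, its original one and the former H4, and a single bond to O5, which now carries the former H8. The methylene group and the ethoxy group on it are the same on both sides of the arrow. No carbon-carbon bond forms or breaks, and the ether oxygen keeps its two bonds as drawn. All four molecules are neutral as drawn, and the equation holds no further species. Two hydrogens cross between the molecules, one from carbon to carbon and one from oxygen to oxygen.

How far a bond has come means the share that it has made of its change in Wiberg bond order between the path's two ends; energies are electronic, at B3LYP-D3(BJ)/def2-SVP, in the gas phase, counted from the complex of the two partners. The step has a barrier of 30.8 kcal/mol and a reaction energy of +6.0 kcal/mol. The saddle point in numbers: H4-C1 1.34 Å (bond order 0.46), H8-O5 1.18 Å (bond order 0.45), H4-C4 1.34 Å (bond order 0.47) and O8-H8 1.21 Å (bond order 0.42). The 93 steps of its class, computed alike, have a median of 51% for how far the four forming and breaking bonds have come at the saddle point, and eight of ten lie between 48% and 53%; here it is 50% on the mean: this step lies inside that span. Up to a reaction energy of +5.8 kcal/mol, their median, these steps make up the less uphill half, with saddle points at a median of 50%; the other half at 52%: in this class the bonds have come less far at the saddle points of the less uphill steps; this step is of the more uphill half. Three classes, computed alike and ordered by their median reaction energies, each with that median and, behind it, the median of how far the bonds have come at its saddle points: 259 steps of the kind a 1,3-dipolar cycloaddition of an azomethine ylide to an alkene: -43.0 kcal/mol, 27%; 2,132 steps of the kind a Claisen-type [3,3]-sigmatropic rearrangement of an allyl vinyl or allyl aryl ether, sulfide or amine: -16.3 kcal/mol, 44%; this step's own class, 93 steps: +5.8 kcal/mol, 51%. In this step's class the bonds have come within 3 points of the class's median in eight of ten or more of the steps: so much to allow for on a next step of the class; less far the less uphill that next step is.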